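What has to change for `C[c:3]1[n:7][c:5](O)[c:8](C)[nH]1` to become `C[C:3]12[N:7]=[C:5](O)[C:8]1(C)N2`? One bond is new: C3-C8 forms across the five-membered ring. Around it the drawn structures show three adjustments. C5-C8 drops to a single bond. C5-N7 rises to a double bond. C3-N7 drops to a single bond. With labels the step reads `C[c:3]1[nH][c:8](C)[c:5](O)[n:7]1>>C[C:3]12N[C:8]1(C)[C:5](O)=[N:7]2`. C3 and C8 each carry a methyl group, and both are joined to the ring nitrogen that bears a hydrogen, so the new bond closes a small ring over that nitrogen. C5 keeps its hydroxyl group throughout. At the saddle point C3 and C8 form a ring of three atoms with the nitrogen that bears a hydrogen, while the changing bonds make the larger ring of C3, N7, C5 and C8.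

The saddle point and the minima on both sides of it were optimised at B3LYP-D3(BJ)/def2-SVP in the gas phase; every other level named below is a single point on those geometries. What must be fixed before any energy is quoted? The convention: what follows is electronic energy at B3LYP-D3(BJ)/def2-SVP in the gas phase wherever nothing else is named, with each barrier counted from the minimum at the reactant end of the path.

A sceptic then asks how firmly a barrier for this step is tied to the level that produced it. How does the number move when the dispersion term is taken out? How does it move on going to either of the two other levels? And how high is the barrier in each case?

Take the dispersion term to begin with. The calculation gives a plain reply: at B3LYP-D3(BJ)/def2-SVP, in electronic energy, the D3(BJ) dispersion term moves the barrier, counted from the minimum at the reactant end of the path, by 0.1 kcal/mol, which counts as about the same.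

Next comes the change of level on the same geometries. According to the calculation, going from B3LYP-D3(BJ)/def2-SVP to M06-2X/def2-TZVP//B3LYP-D3(BJ)/def2-SVP, in electronic energy in the gas phase, lowers the barrier, counted from the minimum at the reactant end of the path, by 4.6 kcal/mol.

The remaining level is treated in the same way. Here the calculation finds that going from B3LYP-D3(BJ)/def2-SVP to ωB97M-V/def2-TZVP//B3LYP-D3(BJ)/def2-SVP, in electronic energy in the gas phase, lowers the barrier, counted from the minimum at the reactant end of the path, by 5.8 kcal/mol.

With the shifts known, the heights themselves can be set side by side in the same order of levels. The calculation finds that the barrier in electronic energy above the minimum at the reactant end of the path in the gas phase, always with the saddle point and the minima on both sides as optimised at B3LYP-D3(BJ)/def2-SVP, comes to 94.6 kcal/mol at B3LYP-D3(BJ)/def2-SVP, 94.5 kcal/mol at B3LYP/def2-SVP, 90.0 kcal/mol at M06-2X/def2-TZVP and 88.8 kcal/mol at ωB97M-V/def2-TZVP.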